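How much does one ring group, placed beside a nitrogen that gives up its hydrogen, change the barrier of a step in which a water molecule carries hydrogen from nitrogen to sulfur?

The methyl member is drawn as `Cc1cccc(=[S:2])[nH:9]1.[OH2:5]>>Cc1cccc([SH:2])[n:9]1.[OH2:5]`. H9 leaves N9 and joins O5 of the water molecule, while H5 leaves O5 and joins S2. H9-O5 forms, S2-H5 forms, H9-N9 breaks and O5-H5 breaks.

The chloro member starts from `Clc1cccc(=[S:2])[nH:9]1`. The chloro group stands where the other member has its methyl group, on the ring carbon bonded to N9. That carbon gains and loses no bond in the drawn reaction, but its neighbour N9 loses H9.

What does the swap do to the barrier? Unless the sentence names something else, read every energy as electronic energy at ωB97M-V/def2-TZVP on geometries from B3LYP-D3(BJ)/ma-def2-SVP (with p functions on hydrogen) in a conductor-like polarizable continuum model of water and every barrier as measured from the separated molecules; the geometries were optimised in that medium too. In the calculation, going from the chloro member to the methyl member raises the barrier in electronic energy above the separated molecules at ωB97M-V/def2-TZVP//B3LYP-D3(BJ)/ma-def2-SVP (with p functions on hydrogen) in a conductor-like polarizable continuum model of water by 5.5 kcal/mol, from 8.4 kcal/mol to 13.9 kcal/mol.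

What do the two transition states look like, bond by bond? Charges are IAO charges and bond orders are Wiberg bond orders in the IAO basis, at B3LYP-D3(BJ)/ma-def2-SVP (with p functions on hydrogen). The transition state is late in both members. The two members are about the same in the mean share of their change in bond order that the four forming and breaking bonds have made, the charge on N9 and the charge on S2, all at the transition state.

The changed group stands beside N9. How far has H9-N9 come, set against H9-O5, the new bond to the same hydrogen? At the transition state of the chloro member, H9-N9 and H9-O5 are about equally far along, and H9-N9 and H9-O5 are about equally far along at the transition state of the methyl member.

What of H5, on its way from O5 to S2? How do those two bonds stand against H9-N9? H9-N9 is further along than O5-H5 at the transition state of the chloro member, and H9-N9 is further along than S2-H5 at the transition state of the chloro member. At the transition state of the methyl member, O5-H5 is less advanced than H9-N9, and at the transition state of the methyl member, S2-H5 is less advanced than H9-N9.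

How evenly do the bonds change? The synchronicity at the transition state of the methyl member, 0.86, is larger than that at the transition state of the chloro member, 0.79.

Where does the step end, once the ring and the water molecule stand apart? Both products are drawn with the former H5 on S2 and with N9 bare of hydrogen. By the calculation, the reaction energy in electronic energy between the separate, relaxed molecules of the two sides at ωB97M-V/def2-TZVP//B3LYP-D3(BJ)/ma-def2-SVP (with p functions on hydrogen) in a conductor-like polarizable continuum model of water for the chloro member, 1.3 kcal/mol, is lower than that for the methyl member, 8.0 kcal/mol.

One atom remains. O5 takes H9 and gives up H5 in the same step. What charge does it carry in each member? For this atom, the charge on O5 at the transition state of the chloro member, -0.57 e, is more positive than that at the transition state of the methyl member, -0.62 e.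

Does the charge on O5 go along with the barrier in this pair?

In this pair the lower barrier in electronic energy above the separated molecules at ωB97M-V/def2-TZVP//B3LYP-D3(BJ)/ma-def2-SVP (with p functions on hydrogen) in a conductor-like polarizable continuum model of water goes with the less negative charge on O5 at the transition state.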